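Two bonds have to be made in `C/[CH:9]=[N+:8](/C)[O-:4].CCC(=O)[C:3](C)=[CH2:2]>>CCC(=O)[C@:3]1(C)[C@@H:9](C)[N:8](C)[O:4][CH2:2]1`, C9-C3 and O4-C2. C9-N8 and C3-C2 each drop to a single bond. Look at what carries these bonds. C9 bears a methyl group and a hydrogen and is double-bonded to N8, which bears a methyl group and a formal positive charge. O4 is attached to N8 and has a formal negative charge. In the other molecule, C2 is a bare methylene end, and C3 carries a methyl group and the propanoyl group. C3, C9, N8, O4 and C2 then make up a five-membered ring, and the formal charges on N8 and O4 are gone.

The step drawn here, read from left to right, is a 1,3-dipolar cycloaddition of a nitrone to an alkene.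

The transition state of this path is endo, with the propanoyl carbonyl group s-cis to the C3-C2 double bond, and the reacting atoms form a ring of five atoms. A synthetic chemist who asks for the barrier of this step wants one figure for the notebook, yet one saddle point can be quoted in several ways. How high is the climb from the two separated molecules to that saddle point? What happens to that height when the kind of energy is changed? And how far does it move when the same geometries are taken to other levels?

Some ground rules come ahead of any figure: unless something else is named, an energy here is an electronic energy at ωB97M-V/def2-TZVP on geometries from B3LYP-D3(BJ)/def2-SVP in the gas phase and a barrier is counted from the separated molecules. On that footing the calculation gives a 12.5 kcal/mol barrier at ωB97M-V/def2-TZVP//B3LYP-D3(BJ)/def2-SVP in the gas phase, in electronic energy, above the separated molecules. This is the bare figure, and the vibrations come in next.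

The first correction gives a 14.5 kcal/mol barrier at ωB97M-V/def2-TZVP//B3LYP-D3(BJ)/def2-SVP in the gas phase, in electronic energy with zero-point energy, above the separated molecules. Next on the list comes a 13.6 kcal/mol barrier at ωB97M-V/def2-TZVP//B3LYP-D3(BJ)/def2-SVP in the gas phase, in enthalpy, above the separated molecules. Then comes a 28.4 kcal/mol barrier at ωB97M-V/def2-TZVP//B3LYP-D3(BJ)/def2-SVP in the gas phase, in free energy (harmonic, 1 atm), above the separated molecules.

The treatment of low modes after Grimme gives each vibration an entropy between that of a harmonic oscillator and that of a free rotor, the softer the vibration the closer to the rotor, while zero-point energy and enthalpy stay harmonic. Treated that way, the same saddle point has a 28.7 kcal/mol barrier at ωB97M-V/def2-TZVP//B3LYP-D3(BJ)/def2-SVP in the gas phase, in free energy (low modes after Grimme, 1 atm), above the separated molecules.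

The standard state is the remaining switch. With harmonic vibrations, that switch gives a 26.5 kcal/mol barrier at ωB97M-V/def2-TZVP//B3LYP-D3(BJ)/def2-SVP in the gas phase, in free energy (harmonic, 1 M), above the separated molecules. With the low modes after Grimme, it gives a 26.8 kcal/mol barrier at ωB97M-V/def2-TZVP//B3LYP-D3(BJ)/def2-SVP in the gas phase, in free energy (low modes after Grimme, 1 M), above the separated molecules.

Now keep the geometries and change the method. The barrier in electronic energy above the separated molecules in the gas phase, always with the saddle point and the minima on both sides as optimised at B3LYP-D3(BJ)/def2-SVP, comes to 6.6 kcal/mol at B3LYP-D3(BJ)/def2-SVP, 10.6 kcal/mol at M06-2X/6-311+G(d,p), 12.8 kcal/mol at M06-2X/def2-TZVP, 8.3 kcal/mol at ωB97X-D/def2-SVP and 12.5 kcal/mol at ωB97M-V/def2-TZVP.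

Each of these can also be read as a shift from the method that made the geometries. Going from B3LYP-D3(BJ)/def2-SVP to ωB97X-D/def2-SVP//B3LYP-D3(BJ)/def2-SVP, in electronic energy in the gas phase, raises the barrier, counted from the separated molecules, by 1.7 kcal/mol. Next, going from B3LYP-D3(BJ)/def2-SVP to M06-2X/6-311+G(d,p)//B3LYP-D3(BJ)/def2-SVP, in electronic energy in the gas phase, raises the barrier, counted from the separated molecules, by 4.0 kcal/mol. And going from B3LYP-D3(BJ)/def2-SVP to M06-2X/def2-TZVP//B3LYP-D3(BJ)/def2-SVP, in electronic energy in the gas phase, raises the barrier, counted from the separated molecules, by 6.2 kcal/mol.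

Where does the step lead? It ends at the ring `CCC(=O)[C@@]1(C)CON(C)[C@@H]1C`.

The step has a reaction energy of -13.4 kcal/mol at B3LYP-D3(BJ)/def2-SVP in the gas phase, in electronic energy, between the minima at the two ends of the path.

It also has a reaction energy of -20.5 kcal/mol at ωB97M-V/def2-TZVP//B3LYP-D3(BJ)/def2-SVP in the gas phase, in electronic energy, between the minima at the two ends of the path.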